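Before any energy, what do the drawn structures themselves tell? In `COC(=O)C[C:2]#[N+:1][S-:6]` the chain runs S6, N1, C2, with a formal negative charge on S6 and a formal positive charge on N1. C2 carries a methylene group, and that methylene group carries the methyl ester. In `[CH2:5]=[CH:8]c1ccco1` the double bond joins C8 to C5: C8 bears the furan ring and one hydrogen, and C5 is the methylene end.

Which atom of that double bond goes to which end of the chain? That question is the fork. On the path called substituted carbon at carbon, C2-C8 and S6-C5 form, as in `COC(=O)C[C:2]#[N+:1][S-:6].c1coc([CH:8]=[CH2:5])c1>>COC(=O)C[C:2]1=[N:1][S:6][CH2:5][C@H:8]1c1ccco1`. On the path called substituted carbon at sulfur, C2-C5 and S6-C8 form, as in `COC(=O)C[C:2]#[N+:1][S-:6].c1coc([CH:8]=[CH2:5])c1>>COC(=O)C[C:2]1=[N:1][S:6][C@H:8](c2ccco2)[CH2:5]1`. On both, the carbon-carbon double bond of the vinyl group drops to a single bond, and the N1-C2 triple bond drops to a double bond. Each product, `COC(=O)C[C:2]1=[N:1][S:6][CH2:5][C@H:8]1c1ccco1` or `COC(=O)C[C:2]1=[N:1][S:6][C@H:8](c2ccco2)[CH2:5]1`, holds a five-membered ring with nitrogen bonded to sulfur. The two differ in where the furan ring stands: beside C2 in one, beside S6 in the other.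

What could one expect from the structures alone? The forecaster reasoned that S6 would be the soft, nucleophilic end of the chain and that C2 would be the electrophilic end. It thought that the furan ring would donate into the vinyl group, with the filled orbital largest at C5. The forecaster argued that C2 should then pair with C5 and that S6 should bond to C8. The forecaster reasoned that the furan ring should delocalize the electron deficiency building at C8. In the forecaster's view, the other pairing would leave developing charge on C5 with nothing to stabilize it. The forecaster expected that the substituted carbon at sulfur path would have the lower barrier, and it guessed a size for the gap as well.

Unless something else is named, an energy here is an electronic energy at ωB97M-V/def2-TZVP on geometries from B3LYP-D3(BJ)/def2-SVP in the gas phase, and a barrier is counted from the separated molecules. The blind forecast that the substituted carbon at sulfur path would have the lower barrier does not hold: the barrier in electronic energy above the separated molecules at ωB97M-V/def2-TZVP//B3LYP-D3(BJ)/def2-SVP in the gas phase on the substituted carbon at carbon path, 5.4 kcal/mol, is lower than that on the substituted carbon at sulfur path, 7.5 kcal/mol. As to the width of the gap, the blind forecast of 2.5 kcal/mol for the gap by which the substituted carbon at sulfur path would lie below the other, both barriers taken in electronic energy above the separated molecules at ωB97M-V/def2-TZVP//B3LYP-D3(BJ)/def2-SVP in the gas phase, came out 4.6 kcal/mol too large.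

Those two barriers are heights alone. What has to be known next is what stands at each saddle point. The bond orders are of Wiberg's kind, in the IAO basis, at B3LYP-D3(BJ)/def2-SVP.

How long are the two new bonds on the path that joins C8 to C2? The optimised structure has 2.26 Å for C2-C8 and 2.61 Å for S6-C5 at the transition state of the substituted carbon at carbon path. And how far has each bond come? C2-C8 has covered 29% of the way to its product bond order, and S6-C5 has covered 33% of the way to its product bond order. Is one of the two running ahead there? At the transition state of the substituted carbon at carbon path, S6-C5 and C2-C8 are about equally far along.

Turn to the other path, and the same questions come up. Its optimised saddle point has 2.21 Å for C2-C5 and 3.04 Å for S6-C8 at the transition state of the substituted carbon at sulfur path. C2-C5 has covered 28% of the way to its product bond order, and S6-C8 has covered 18% of the way to its product bond order.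

Where between reactants and product do these saddle points lie? The transition state is early in both paths.

The levels tried divide over the winner, and the verdict belongs beside its level. At ωB97M-V/def2-TZVP in gas phase, the substituted carbon at carbon path is favoured over the substituted carbon at sulfur path, of the paths computed. In numbers, the barrier in electronic energy above the separated molecules at ωB97M-V/def2-TZVP//B3LYP-D3(BJ)/def2-SVP in the gas phase of the substituted carbon at sulfur path lies 2.1 kcal/mol above that of the substituted carbon at carbon path.

What of the products at the far end of each path? The reaction energy in electronic energy between the separate, relaxed molecules of the two sides at ωB97M-V/def2-TZVP//B3LYP-D3(BJ)/def2-SVP in the gas phase on the substituted carbon at carbon path, -52.0 kcal/mol, is higher than that on the substituted carbon at sulfur path, -53.1 kcal/mol.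

And what do the two barriers look like at the level that supplied the geometries? The barrier in electronic energy above the separated molecules at B3LYP-D3(BJ)/def2-SVP in the gas phase on the substituted carbon at carbon path, 1.1 kcal/mol, and that on the substituted carbon at sulfur path, 0.6 kcal/mol, are about the same.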